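First job with any of these: look at the neighbours of the moving bond, on both of its ends, and only then at the rest of the drawing. All three compounds in today's notes put a naphthalene on one end of that bond and a fused heteroaromatic system on the other, with an oxygen substituent sitting beside the bond. A neural network potential named OrbMol v2 provided both energies and geometries.

`O=C(O)C1([O:2][c:1]2nc3nccc[c:4]3[n:7]2-[c:3]2[cH:5]cc(C3CC3)c3cccc[c:8]32)CCC1` is molecule A: the naphthalene attaches through C3 to N7 of a fused bicyclic core holding a pyridine ring and an imidazole ring, and the oxygen on C1 leads to a cyclobutane that also carries a carboxylic acid. The naphthalene also bears a cyclopropyl group, on the ring that holds C5. Next to the axis of molecule A, C8 belongs to a fused ring, C5 bears a hydrogen, C1 bears an ether oxygen and C4 belongs to a fused ring.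

`CCN(CC)C(=O)[O:10][c:15]1ccc2cccn[c:13]2[c:11]1-[c:12]1[cH:14]ccc2cccc[c:16]21` is molecule B: here C12 of the naphthalene bonds to C11 of a quinoline, and the oxygen on C15 belongs to a diethyl carbamate. Around C11-C12 of molecule B, C16 belongs to a fused ring, C14 bears a hydrogen, C15 bears a carbamate oxygen and C13 belongs to a fused ring.

`CC(=O)[O:24][c:22]1[nH]c2cccc[c:18]2[c:21]1-[c:19]1[cH:17]ccc2cccc[c:23]21` is molecule C: C19 of the naphthalene bonds to C21 of an indole, whose ring nitrogen keeps its hydrogen, and the oxygen on C22 belongs to an acetate. Of the four atoms beside the axis of molecule C, C22 bears an ester oxygen, C18 belongs to a fused ring, C23 belongs to a fused ring and C17 bears a hydrogen.

All three get the same treatment in these notes: a start, an end drawn alike, and a saddle point between them. The step, each time, is a biaryl-type turn through the plane. Track the edges next. At the transition state C1 of molecule A faces C5 and C4 faces C8. In the flat form of molecule B C15 lines up with C14, and C13 with C16. Going through the plane brings C22 of molecule C past C17 and C18 past C23.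

The question for today: how do the barriers of the three rank? Before the energies, the geometry. The twist of one ring against the other of molecule A is about 65° before the turn, 23° in the transition state and about 65° after the turn. The twist of one ring against the other of molecule B goes from about 85° before the turn to 12° at the transition state and to about 85° after the turn. The twist of one ring against the other of molecule C goes from about 65° before the turn to 17° in the transition structure and to about 60° after the turn. The potential mimics ωB97M-V in def2-TZVPD.

Next, the oxygen edge at each saddle point. Where C1 of molecule A passes C5, the nearest approach is O2···H5 at 2.10 Å. On the edge where C15 of molecule B faces C14, the closest contact at the saddle point is O10···H14 at 2.16 Å. On the edge where C22 of molecule C faces C17, the closest contact at the saddle point is O24···H17 at 2.12 Å. One saddle point was computed per molecule, and others may exist.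

Now the energies, in the order of the drawings. The measure is gas-phase electronic energy, from the first minimum. The computation gives a barrier of 29.3 kcal/mol for molecule A and a 36.4 kcal/mol barrier for molecule B. It also finds a saddle point 21.5 kcal/mol above the start for molecule C. One starting conformer of each molecule was followed.

Then the ends of each turn. The end of molecule A lies at 0.3 kcal/mol against the start, which counts as level. End minus start of molecule B is 0.6 kcal/mol, too little to call one the lower. The end minus the start of molecule C comes to 0.3 kcal/mol, and the two count as level. Lined up, the three read as follows. From the lowest barrier to the highest the order is molecule C, molecule A, molecule B. Before closing, list the outer groups: the cyclopropyl and the cyclobutane acid on A, the carbamate on B, the acetate on C. These molecules differ in more than the groups next to the axis.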